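Take the bonds that have to be made and broken, and read them off the labels of this reaction: `C[Si](C)(C)[C:4](=[O:10])[CH:5]=[C:1]=[O:6].CO[C:8]#[CH:2]>>CO[c:8]1[o:10][c:4]([Si](C)(C)C)[cH:5][c:1](=[O:6])[cH:2]1`. As drawn, from left to right, this step is a [4+2] cycloaddition of an alpha-oxoketene with an alkyne to a 4H-pyran-4-one. Two bonds have to be made: O10-C8 forms and C1-C2 forms. Which bonds break outright? None does; the other changes are changes of bond type. What are the two molecules? The alpha-oxoketene `C[Si](C)(C)[C:4](=[O:10])[CH:5]=[C:1]=[O:6]` is an open chain: C1 carries O6 by a double bond and is double-bonded to C5, C5 carries one hydrogen and is single-bonded to C4, and C4 carries O10 by a double bond and also a trimethylsilyl group. The alkyne `[CH:2]#[C:8]OC` is terminal: C8 and C2 share a triple bond, C8 carries a methoxy group and C2 carries a hydrogen. Now look at the product, `CO[c:8]1[cH:2][c:1](=[O:6])[cH:5][c:4]([Si](C)(C)C)[o:10]1`. You find the ring O10, C8, C2, C1, C5, C4 in it. As drawn there, C8-C2 drops to a double bond, C5-C1 drops to a single bond, C4-C5 rises to a double bond and O10-C4 drops to a single bond. Every barrier is taken from the separated molecules; the structures are the gas-phase ones throughout, and a solvent model is laid on them in single-point calculations; all barriers rest on electronic energies from B3LYP-D3(BJ)/def2-SVP. The barrier of this step is 3.1 kcal/mol in the gas phase, 6.2 kcal/mol in a conductor-like polarizable continuum model of acetonitrile; the shift with the change of medium is +3.1 kcal/mol. Among the steps counted for the class, 277 in all, the shift of the barrier has +2.6 kcal/mol as its median and +1.4 kcal/mol to +3.3 kcal/mol as the span of eight in ten; this step is one of the counted; it lies within that span. If a further step of this class is in question, the estimate of the barrier in the conductor-like model of acetonitrile is the value in the gas phase plus 2.6 kcal/mol; that estimate has a margin of 1.2 kcal/mol, the farthest that the span runs from its median; such a margin leaves the continuum model's own error aside. Worked through for this step, 3.1 kcal/mol plus 2.6 kcal/mol equals 5.7 kcal/mol, and the calculation in the conductor-like model of acetonitrile has 6.2 kcal/mol, and that leaves 0.5 kcal/mol, inside the margin; had nothing been added, 3.1 kcal/mol would lie between the two. B3LYP-D3(BJ)/def2-SVP puts this step's gas-phase barrier too low: on the same geometries ωB97M-V/def2-TZVP gives 10.4 kcal/mol.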